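In the step `C[BH-:4](C)[O+:6]=[C:7]1CCC1>>C[B:4](C)[O:6][CH:7]1CCC1`, which bonds change, how far have they come at the transition state, and how high is the barrier?

The bond H4-C7 has to be made and the bond B4-H4 has to be broken. As drawn, from left to right, this step is a hydride shift from boron to carbon in the Lewis adduct of a borane and a carbonyl compound. Read from the drawing, B4 carries two methyl groups and H4, and it is bonded to O6, with a formal negative charge on B4 and a formal positive charge on O6. O6 is double-bonded to C7. The ring drawn in both structures has four members, all of them carbon. C7 is one of its atoms. In the product, C7 holds the former H4, neither B4 nor O6 bears a formal charge, and C7-O6 drops to a single bond.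

Bond orders are Wiberg bond orders in the IAO basis and charges are IAO charges, at B3LYP-D3(BJ)/def2-SVP. Three questions are open. How long are the two reacting bonds at the transition state? How far has each changed? Which atoms give up or take on electron density as H4 travels?

The reactant has B4-H4 at 1.23 Å at the reactant end of the path, and the product has H4-C7 at 1.10 Å at the product end of the path. Between these ends, the optimised structure has 1.91 Å for H4-C7 and 1.26 Å for B4-H4 at the transition state. At this geometry the computed bonds are H4-C7 with a bond order of 0.10 and B4-H4 with a bond order of 0.79. H4-C7 has covered 11% of the way to its product bond order, and B4-H4 has covered 17% of the way to its product bond order. The two bonds at O6 belong to the same picture of the saddle point, with C7-O6 with a bond order of 1.48 and B4-O6 with a bond order of 0.46. The two forming and breaking bonds have made 14% of their change in bond order on average, and the transition state is early. The path runs in one stage.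

Now the electrons. H4 has a charge of -0.07 e on H4 at the reactant end of the path, beside a charge of -0.03 e on H4 at the transition state. B4 has a charge of 0.09 e on B4 at the reactant end of the path, beside a charge of 0.16 e on B4 at the transition state. C7 has a charge of 0.42 e on C7 at the reactant end of the path, beside a charge of 0.44 e on C7 at the transition state.

That leaves the energies. For these, the level is PBE0-D3(BJ)/def2-SVP//B3LYP-D3(BJ)/def2-SVP in the gas phase and the energies are given in free energy (low modes after Grimme, 1 atm), unless something else is named; a barrier is counted from the minimum at the reactant end of the path. The climb from the reactant comes out as an 11.4 kcal/mol barrier in free energy (low modes after Grimme, 1 atm) above the minimum at the reactant end of the path at PBE0-D3(BJ)/def2-SVP//B3LYP-D3(BJ)/def2-SVP in the gas phase. Where does the step end? The calculation places it at a reaction energy of -38.5 kcal/mol in free energy (low modes after Grimme, 1 atm) between the minima at the two ends of the path at PBE0-D3(BJ)/def2-SVP//B3LYP-D3(BJ)/def2-SVP in the gas phase.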